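`Fc1ccc(-c2ccc([C:4]3=[CH:1][C:10](=[O:3])[C:8](=[O:9])[O:7]3)cc2)cc1`

The bonds that have to break are O7-C8 and C8-C10, both of them ending on the same carbon, in this reaction: `Fc1ccc(-c2ccc([C:4]3=[CH:1][C:10](=[O:3])[C:8](=[O:9])[O:7]3)cc2)cc1>>Fc1ccc(-c2ccc([C:4]([CH:1]=[C:10]=[O:3])=[O:7])cc2)cc1.[C-:8]#[O+:9]`. As drawn, from left to right, this step is a loss of carbon monoxide from a furan-2,3-dione to an alpha-oxoketene.

I start with the reactant, `[O:3]=[C:10]1[CH:1]=[C:4](c2ccc(-c3ccc(F)cc3)cc2)[O:7][C:8]1=[O:9]`. It is a five-membered ring, and going round it from the ring oxygen the atoms are O7, C8, C10, C1 and C4. C8 is a carbonyl carbon bearing O9 and bonded to the ring oxygen O7. C10 is also a carbonyl carbon, bearing O3, and it is directly bonded to C8. C1 and C4 are joined by the double bond of the ring. C1 carries one hydrogen and stands between C10 and C4. C4 is bonded to O7 and carries the one substituent on the ring, an aryl group: a benzene ring linked at its para position to a further benzene ring, which has a fluorine para to that link. None of the bonds inside this aryl group appear among the bonds that change, and neither does the bond from the aryl group to C4.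

Now for the bookkeeping at the bench-chemist level, atom by atom. With O7-C8 and C8-C10 broken, C8 leaves with O9 as `[C-:8]#[O+:9]`, and C8-O9 rises to a triple bond. What stays behind is the open chain `[O:3]=[C:10]=[CH:1][C:4](=[O:7])c1ccc(-c2ccc(F)cc2)cc1`. In that chain O7-C4 rises to a double bond, and C4 is now a ketone carbon that bears the aryl group. C1-C4 drops to a single bond. C10-C1 rises to a double bond, and C10, with O3 on it, is the central carbon of the ketene unit. C1 keeps its hydrogen and now links the ketone carbon C4 to the ketene carbon C10. No new bond appears between atoms that were apart in the reactant: two bonds break, and the rest is a change of order between neighbours. One molecule goes in, two come out, and the ring is gone.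

Energies are electronic, at B3LYP-D3(BJ)/def2-SVP in the gas phase, counted from the minimum at the reactant end of the path; how far a bond has come means the share made of its change in Wiberg bond order between the path's two ends. The step has a barrier of 28.7 kcal/mol and a reaction energy of +19.5 kcal/mol. The saddle point has O7-C8 at 2.07 Å (bond order 0.25) and C8-C10 at 2.09 Å (bond order 0.35). There the two breaking bonds have come 68% of their way on the mean; in its class, 158 steps computed alike, the median is 69% and eight of ten lie between 65% and 74%: this step lies inside that span. Halved at the median of their reaction energies, +18.8 kcal/mol, these steps show a median of 67% at the saddle points of the less uphill half and of 72% in the other half: in this class the bonds have come less far at the saddle points of the less uphill steps; this step is of the more uphill half. Beside two other classes computed alike, from the most downhill on, each with its median reaction energy and the median of how far the bonds have come at its saddle points: an intramolecular Diels-Alder reaction, 166 steps: -36.3 kcal/mol, 35%; a cycloreversion of a primary ozonide to a carbonyl oxide and a carbonyl compound, 32 steps: -10.1 kcal/mol, 54%; this step's class, 158 steps: +18.8 kcal/mol, 69%. In 78 of every 100 steps of this step's class the bond that stands in O7-C8's place is further along at the saddle point than the one in C8-C10's, in 0 the other way round; in 22 the two are level or no call can be made; in this step O7-C8 is the further along. On a next step of this step's class allow for 5 points to either side of the class's median: eight of ten or more of its steps lie within that; less far the less uphill that next step is.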